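Consider first what the drawing alone offers. In the nitrone `C1CC1[N+:9](=[CH2:4])[O-:3]` a cyclopropyl ring sits on N9, the atom with the formal positive charge. Next to N9 stand the unsubstituted methylene carbon C4, joined by a double bond, and O3, joined by a single bond and carrying the formal negative charge. In the imine `C/[N:8]=[CH:5]/CC(F)F` a methyl group sits on N8, and C5, joined to N8 by a double bond, carries one hydrogen and a methylene link to a difluoromethyl group. The two fluorine atoms sit on the carbon two bonds away from C5. The drawn product `C[N:8]1[CH2:4][N:9](C2CC2)[O:3][C@H:5]1CC(F)F` holds a five-membered ring, with the cyclopropyl ring on N9 and the methyl group on N8.

As drawn, from left to right, this step is a 1,3-dipolar cycloaddition of a nitrone to an imine.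

Two bonds form, C4-N8 and O3-C5. C4-N9 drops to a single bond, and N8-C5 drops to a single bond. Each new bond joins an end of the nitrone to an end of the imine: the methylene carbon C4 is linked to the nitrogen that bears the methyl group, and O3 is linked to C5, the carbon that bears the fluorinated chain. The transition state treated here is the exo one, and its reacting atoms form a ring of five atoms.

For the discussion that follows, unless something else is named, barriers are counted from the complex of the two partners and given in electronic energy, in the gas phase, at B3LYP-D3(BJ)/def2-SVP. Likewise, the charges are IAO charges and the bond orders are of Wiberg's kind, in the IAO basis.

The atoms to watch are C4 and N8 for one new bond, O3 and C5 for the other. The point at 27% of the stretch of the path in which the bonds change has an electronic energy at B3LYP-D3(BJ)/def2-SVP in the gas phase of 12.1 kcal/mol above the complex of the two partners, with 2.40 Å for C4-N8 (bond order 0.12), 2.29 Å for O3-C5 (0.15).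

Where does the transition state lie? The transition state lies at 57% of the stretch of the path in which the bonds change.

How high does that saddle point stand? The calculation gives a 19.5 kcal/mol barrier above the complex of the two partners, in electronic energy at B3LYP-D3(BJ)/def2-SVP in the gas phase. Beside it stands a 20.1 kcal/mol barrier above the complex of the two partners, in electronic energy at ωB97M-V/def2-TZVP//B3LYP-D3(BJ)/def2-SVP in the gas phase.

Is the transition state early, central or late? Early or late is judged here by the bond orders: on average the two forming bonds have come 45% of their way at the transition state (early under 40%, late over 60%), which makes it central; the place on the way, in per cent of the stretch, is a second measure. The path runs in one stage.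

Attention returns to C4-N8 and O3-C5, the two bonds drawn as new in the ring. The point at 100% of the stretch of the path in which the bonds change has an electronic energy at B3LYP-D3(BJ)/def2-SVP in the gas phase of 7.7 kcal/mol below the complex of the two partners, with 1.52 Å for C4-N8 (bond order 0.94), 1.52 Å for O3-C5 (0.88). The point at 100% of that stretch is not the path's end: its energy stands 6.4 kcal/mol above the minimum at the product end of the path. The step comes out with a -14.1 kcal/mol reaction energy between the minima at the two ends of the path, in electronic energy at B3LYP-D3(BJ)/def2-SVP in the gas phase.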